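Bonds to track in `CC(C)(C1CC1)[C:7]#[CH:3].C[S:9][OH:1]>>CC(C)(C1CC1)/[CH:7]=[CH:3]/[S@@:9](C)=[O:1]`: O1-H1 breaks, C3-S9 forms, C7-H1 forms. The rival route draws on the same two molecules, `CC(C)(C1CC1)[C:7]#[CH:3]` and `C[S:9][OH:1]`, and pairs the atoms the other way round, `CC(C)(C1CC1)[C:7]#[CH:3].C[S:9][OH:1]>>CC(C)(C1CC1)[C:7](=[CH2:3])[S@:9](C)=[O:1]`: O1-H1 breaks again, C7-S9 forms, C3-H1 forms. So O1-H1 breaks on both routes, and the fork is about where S9 and H1 land.

Read the alkyne carefully. Its skeleton is simple: a quaternary carbon bears two methyl groups and a three-membered ring, and its fourth bond goes to the alkyne. That fourth bond ends on C7. C3 is the terminal carbon and bears one hydrogen. The two alkyne carbons are therefore easy to tell apart: one is attached to a quaternary carbon, the other to hydrogen. In the partner, S9 bears a methyl group and O1, and O1 bears H1. One molecule thus brings both the sulfur and the hydrogen to the triple bond, and each alkyne carbon receives one of them.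

Putting S9 on C3 and the former H1 on C7 gives `C[S@@:9](=[O:1])/[CH:3]=[CH:7]/C(C)(C)C1CC1`, with the quaternary carbon and the sulfur on opposite ends of the new double bond. Putting S9 on C7 and the former H1 on C3 gives `[CH2:3]=[C:7]([S@:9](C)=[O:1])C(C)(C)C1CC1`, where C7 bears both the quaternary carbon and the sulfur and C3 ends as a methylene. C7-C3 is drawn triple in the reactant and double in both products. O1 stays on S9 in both, and O1-S9 goes from single to double.

What is open? How long are the changing bonds at each transition state? How high is each barrier? Which path does the calculation favour, and by what gap? How do the two products compare? Where along its path does each transition state sit?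

One definition for when I come back to these notes: by bond order is meant the Wiberg bond order in the IAO basis, by charge the IAO charge, at B3LYP-D3(BJ)/def2-SVP.

Follow S9 toward C3 and H1 toward C7 to the top of that path. The optimised structure there has C7-H1 at 1.43 Å and C3-S9 at 2.36 Å and O1-H1 at 1.17 Å at the transition state of the sulfur at less substituted carbon path. Now the other pairing, S9 toward C7 and H1 toward C3. Here the optimised structure has C3-H1 at 1.45 Å and C7-S9 at 2.40 Å and O1-H1 at 1.16 Å at the transition state of the sulfur at more substituted carbon path. Note for rereading: the labels swap between these two lists, and the carbon bound to H1 in one is the carbon bound to S9 in the other. Keep that in mind when comparing atom by atom.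

Geometry done, on to energies. Here the level is ωB97M-V/def2-TZVP//B3LYP-D3(BJ)/def2-SVP in the gas phase, energies are told in electronic energy and a barrier is measured from the separated molecules, save where something else is named. Now the height of each barrier. In the calculation, going from the sulfur at more substituted carbon path to the sulfur at less substituted carbon path raises the barrier in electronic energy above the separated molecules at ωB97M-V/def2-TZVP//B3LYP-D3(BJ)/def2-SVP in the gas phase by 1.6 kcal/mol, from 13.8 kcal/mol to 15.4 kcal/mol. On the fork itself, the sulfur at more substituted carbon path is favoured over the sulfur at less substituted carbon path, of the paths computed.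

How do the two products compare in energy? The reaction energy in electronic energy between the separate, relaxed molecules of the two sides at ωB97M-V/def2-TZVP//B3LYP-D3(BJ)/def2-SVP in the gas phase on the sulfur at more substituted carbon path, -27.1 kcal/mol, is higher than that on the sulfur at less substituted carbon path, -30.1 kcal/mol.

Where does each transition state sit along its path? The transition state of the sulfur at more substituted carbon path is early, and the transition state of the sulfur at less substituted carbon path is central. For the hydrogen moving between O1 and carbon, at the transition state of the sulfur at more substituted carbon path, O1-H1 and C3-H1 are about equally far along. On the other path, O1-H1 and C7-H1 are about equally far along at the transition state of the sulfur at less substituted carbon path.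

Which features of the two structures can be set aside? The two paths are about the same in the O1-H1 distance, the charge on S9, the charge on O1 and the charge on H1, all at the transition state.

On C3 and C7 the charges are the contrast to look at. One path shows C3 with a charge of -0.37 e at the transition state of the sulfur at more substituted carbon path beside C7 with a charge of -0.03 e. The other shows C7 with a charge of -0.17 e at the transition state of the sulfur at less substituted carbon path beside C3 with a charge of -0.22 e.

How do the two barriers look with the energies from the geometry optimisation itself? The barrier in electronic energy above the separated molecules at B3LYP-D3(BJ)/def2-SVP in the gas phase on the sulfur at less substituted carbon path, 8.7 kcal/mol, is higher than that on the sulfur at more substituted carbon path, 7.4 kcal/mol.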